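The aryl group stays the same on both sides of this step: a phenol ring with a bromine atom beside the hydroxyl group, linked to a benzofuran that carries a methyl group and an ethyl ester on its furan ring. The step is drawn here: `[Ni:1]([CH2:3][CH2:4]c1c(O)c(cc(c1)-c1ccc2c(c(C)oc2c1)C(OCC)=O)Br)(<-[P:2](c1ccccc1)(c1ccccc1)c1ccccc1)[Cl:6]>>[NiH:1]<-1([Cl:6])(<-[CH2:3]=[CH:4]1c1c(c(cc(-c2cc3oc(C)c(c3cc2)C(=O)OCC)c1)Br)O)<-[P:2](c1ccccc1)(c1ccccc1)c1ccccc1`. What happens here is the loss of a beta hydrogen from a nickel alkyl to the metal. In the drawing C3 is a methylene carbon bonded to Ni1, and C4, next along the chain, carries H4 and the phenol ring. In the starting complex Ni1 carries triphenylphosphine and chloride. The structures and energies were computed with a neural network potential named OrbMol v2. By the drawing, Ni1-H4 forms, and C4-H4 breaks; C4 joins Ni1 as part of the bound alkene.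

Some questions stay open on the drawing. Does nickel already feel H4 before the step begins? At the start H4 and C4 are held by Ni1 in an agostic contact, which the drawing leaves out. How do the groups on Ni1 lie with respect to one another? On Ni1, C3 lies opposite P2 at the start and the former H4 opposite Cl6 at the end, and no rearranged form was calculated. Which spin state applies along the path? All three points were computed with paired spins, as a singlet.

The geometry starts with the hydrogen and its carbon. C4-H4 is 1.23 Å in the first minimum. In the first minimum Ni1-C4 measures 2.08 Å. How far has nickel taken up H4 by the transition state? Ni1-H4 measures 1.44 Å in the transition structure, against 1.62 Å in the first minimum and 1.43 Å in the second minimum. What becomes of the link from Ni1 to C3 as the alkene forms? Ni1-C3 is 1.89 Å in the first minimum and 2.00 Å at the saddle. How far has the alkene itself formed along the way? At the saddle point C3-C4 stands at 1.40 Å; it is 1.47 Å in the first minimum and 1.36 Å in the second minimum. What do the phosphine and the chloride do meanwhile, as bystanders in the drawn change? Ni1-P2 is 2.25 Å in the first minimum, 2.19 Å in the transition structure and 2.14 Å in the second minimum. Ni1-Cl6 goes from 2.17 Å through 2.22 Å at the saddle point to 2.25 Å. What of the old bond to H4 at the saddle? The saddle-point length of C4-H4 is left out, as the method fixes it less well.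

OrbMol v2 approximates ωB97M-V/def2-TZVPD, and a small network taught at that level on like steps corrected the electronic energies. What do the energies say about this step? Counting starts at the first minimum, in gas-phase electronic energy, unless noted. The forward step faces a 1.4 kcal/mol barrier in electronic energy. The barrier rests on one initial conformer. The same climb carries a barrier of 1.2 kcal/mol in free energy (298 K, one atmosphere, low modes after Grimme). The thermal terms come from the potential without the correction. What does a moving hydrogen add to this picture? The electronic energies include no zero-point energy, and a hydrogen moves in this step. The forward barrier stays below one kcal/mol once zero-point energy is added. How do the two ends of the step compare? End minus start comes to -0.7 kcal/mol in electronic energy, and the two count as level. In free energy at 298 K, end minus start is -0.8 kcal/mol. How much weight do these barriers carry? In one direction, forward or back, the barrier is near the method's error.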